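The question is how high the barrier of the step `c1c(-c2cc(C#N)sc2)cc2C(C)(OC(C)(N([C:6]([O:2][C:5](C)(C)[CH3:1])=[O:8])c2c1)C)C>>[C:5](C)(=[CH2:1])C.CC1(C)OC(C)(C)c2cc(ccc2N1[C:6](=[O:2])[OH:8])-c1csc(C#N)c1` stands and what lengths O8-H1 and C1-H1 have at its transition state.

On seeing the structures, the forecaster reasoned that the tertiary carbon C5 would stretch away from O2 and take on much cation character. It expected the methyl groups on C5 to stabilise that charge. The carbamate unit should become anion-like. The forecaster argued that the barrier would be largely the cost of this heterolysis in the gas phase. It expected the nitrogen lone pair to make the carbonyl oxygen a better base, which should lower the barrier slightly. The forecaster thought that the aryl ring on nitrogen and the neighbouring ring carbon with its two methyl groups would twist the carbamate and reduce that donation. It expected the aryl group to stabilise the departing negative charge. The forecaster concluded that these effects would roughly cancel. For the geometry, the forecaster expected the proton to be caught in mid-flight at the transition state. It reasoned that the oxygen would be a strong acceptor once the carbon-oxygen bond was largely broken. The cationic centre should strongly acidify the methyl hydrogen. The forecaster expected C1-H1 to be clearly stretched and O8-H1 to be similar in length.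

The reaction is a loss of isobutene from a tert-butyl carbamate.

The drawn structures show that O8-H1 forms while C5-O2 and C1-H1 break. In the reactant, O8 is double-bonded to C6, and O2 joins C6 to the tertiary carbon C5. In the products, C5 and C1 share a double bond, O2 is double-bonded to C6, and O8 is single-bonded to C6 and carries the former H1.

The origin of energies and structures is OrbMol v2, which is a neural network potential. The potential imitates ωB97M-V/def2-TZVPD. Electronic energies were corrected by a small network taught on related steps at the potential's target DFT level. Energies are gas-phase electronic energy, counted from the reactant-side minimum.

For this step the calculation yields an activation barrier of 41.1 kcal/mol. The blind forecast of 39.0 kcal/mol for the barrier lay 2.1 kcal/mol too low. The step as drawn also carries a reaction energy that comes to 10.1 kcal/mol from start to end of the path, with the products still together as one complex. One starting conformer lies behind the barrier.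

Now the bonds. GFN2-xTB supplied the Wiberg bond orders. The three bonds that form or break show C5-O2 with a bond order of 0.22 in the transition state, O8-H1 with a bond order of 0.28 and C1-H1 with a bond order of 0.54. Around C6 the calculation yields C6-O8 with a bond order of 1.35 and O2-C6 with a bond order of 1.43. Between the two alkene carbons of isobutene stands C5-C1 with a bond order of 1.35.

The lengths complete the picture. At the tertiary carbon, the optimised structures give C5-O2 at 1.47 Å at the reactant end and a C5-O2 distance of 2.16 Å in the transition structure. On the methyl group they give a C1-H1 length of 1.09 Å at the reactant end and a C1-H1 distance of 1.25 Å in the transition state. The forecast of 1.32 Å for C1-H1 came out 0.07 Å too long. On the oxygen side, the computed structures have an O8-H1 separation of 0.98 Å at the path's product end and an O8-H1 distance of 1.39 Å in the transition structure. The forecast of 1.31 Å for O8-H1 was 0.08 Å too short. Zero-point energy is not part of the electronic energies, and a hydrogen moves in this step.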